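As drawn in `c1(Cl)cc(NCC2CCN(CC2)C(OC(C)(C)C)=O)c[c:3]c1N(C(c1cc(ccc1O)Cl)=O)C[CH:6]=[CH2:1]>>C1CC(CNc2c[c:3]3[CH2:1][CH:6]CN(C(c4cc(Cl)ccc4O)=O)c3c(Cl)c2)CCN1C(OC(C)(C)C)=O`, the radical carbon C3 sits on the aryl ring next to the carbon that bears the amide nitrogen. That nitrogen carries the allyl group, with C1 as its terminal methylene and C6 as its inner carbon. The other neighbour of the nitrogen-bearing ring carbon holds a chlorine atom, and the amide carbonyl belongs to a chlorinated hydroxybenzoyl group. The secondary amino group with its piperidine carbamate stands para to the amide nitrogen. One bond has to form, C1-C3, while C1-C6 becomes a single bond, and C6 bears the unpaired electron in the product.

As drawn, the step is a closure of a six-membered ring by an aryl radical on an allyl group.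

The forecaster reasoned that aryl radicals should be highly reactive, since the unpaired electron would lie in an in-plane orbital with considerable s character. It reasoned that the short tether should add cost, since that orbital would have to reach the far alkene carbon. The forecaster thought that the twisted amide should add further cost, and that the neighbouring chlorine should add some more. The forecaster expected the distant amino, piperidine and carbamate groups to have little effect. It expected an early transition state, with the forming bond slightly tighter than in an intermolecular addition.

Gas-phase electronic energy is meant, counted from the minimum at the start of the path. OrbMol v2 (a neural network potential) yielded both energies and geometries.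

The alkene of the reactant shows C1-C6 of length 1.32 Å at the reactant end of the path. The saddle point has C1-C3 measuring 2.34 Å in the transition structure and a C1-C6 distance of 1.35 Å in the transition state. On the new carbon-carbon contact, the forecast of 2.32 Å for C1-C3 ended up 0.02 Å too short. The product has C1-C3 measuring 1.51 Å at the path's end and a C1-C6 distance of 1.49 Å at the product end of the path.

The closure carries a 4.2 kcal/mol barrier. The blind guess of 7.0 kcal/mol for the barrier lay 2.8 kcal/mol too high. For the energy balance of the step, the calculation finds a reaction energy that comes to -39.1 kcal/mol from one end of the path to the other. The path was followed from a single initial conformer. The potential stands in for ωB97M-V/def2-TZVPD.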